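Two bonds have to be made in `C[N:7]=[N+:2]=[N-:3].CC(=O)N[C:4](C)=[CH2:5]>>CC(=O)N[C@:4]1(C)[N:3]=[N:2][N:7](C)[CH2:5]1`: N7-C5 and N3-C4. N7 carries the methyl group of the azide and N3 is its terminal nitrogen; C5 is the methylene end of the alkene, and C4 bears a methyl group and the amide nitrogen. In the drawn product, N7-N2 drops to a single bond, and so does C5-C4. The step drawn here, read from left to right, is a 1,3-dipolar cycloaddition of an azide to an alkene.

At the saddle point, the reacting atoms N7, N2, N3, C4 and C5 form a ring of five atoms. That saddle point and the minima on both sides were optimised at B3LYP-D3(BJ)/def2-SVP in the gas phase, and every other level discussed here is a single point on those structures. How high is the barrier at each level, and how far does the number differ from one level to the next? What reaction energy does each level assign to the same step?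

Throughout, energies are given in electronic energy at B3LYP-D3(BJ)/def2-SVP in the gas phase and a barrier is counted from the complex of the two partners, unless something else is named. The level of the optimisation itself gives a barrier of 22.6 kcal/mol at B3LYP-D3(BJ)/def2-SVP in the gas phase, in electronic energy, above the complex of the two partners. A single point that changes the basis set alone yields a barrier of 21.3 kcal/mol at B3LYP-D3(BJ)/6-31G(d)//B3LYP-D3(BJ)/def2-SVP in the gas phase, in electronic energy, above the complex of the two partners. The two remaining levels differ from the level of the optimisation in both functional and basis set. The first of them places the saddle point at a barrier of 25.8 kcal/mol at ωB97M-V/def2-TZVP//B3LYP-D3(BJ)/def2-SVP in the gas phase, in electronic energy, above the complex of the two partners. The second arrives at a barrier of 25.9 kcal/mol at ωB97X-D/6-311+G(d,p)//B3LYP-D3(BJ)/def2-SVP in the gas phase, in electronic energy, above the complex of the two partners.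

Now the reaction energies, level by level in the same order. The optimisation level returns a reaction energy of -19.3 kcal/mol at B3LYP-D3(BJ)/def2-SVP in the gas phase, in electronic energy, between the minima at the two ends of the path. The change of basis set gives a reaction energy of -21.4 kcal/mol at B3LYP-D3(BJ)/6-31G(d)//B3LYP-D3(BJ)/def2-SVP in the gas phase, in electronic energy, between the minima at the two ends of the path. The next single point comes to a reaction energy of -26.4 kcal/mol at ωB97M-V/def2-TZVP//B3LYP-D3(BJ)/def2-SVP in the gas phase, in electronic energy, between the minima at the two ends of the path. The final one stands at a reaction energy of -25.8 kcal/mol at ωB97X-D/6-311+G(d,p)//B3LYP-D3(BJ)/def2-SVP in the gas phase, in electronic energy, between the minima at the two ends of the path.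

This leaves the barrier shift from the level of the optimisation to each of the others. To begin with the change of basis set, going from B3LYP-D3(BJ)/def2-SVP to B3LYP-D3(BJ)/6-31G(d)//B3LYP-D3(BJ)/def2-SVP, in electronic energy in the gas phase, lowers the barrier, counted from the complex of the two partners, by 1.3 kcal/mol. Next, going from B3LYP-D3(BJ)/def2-SVP to ωB97M-V/def2-TZVP//B3LYP-D3(BJ)/def2-SVP, in electronic energy in the gas phase, raises the barrier, counted from the complex of the two partners, by 3.2 kcal/mol. Finally, going from B3LYP-D3(BJ)/def2-SVP to ωB97X-D/6-311+G(d,p)//B3LYP-D3(BJ)/def2-SVP, in electronic energy in the gas phase, raises the barrier, counted from the complex of the two partners, by 3.3 kcal/mol.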